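Start with the groups at the reacting atoms in `O=C(C(F)(F)F)/[CH:9]=[CH:6]/[CH2:5][SiH3:3]>>O=C(C(F)(F)F)[C@@H:9]([CH:6]=[CH2:5])[SiH3:3]`: a silyl group, silicon Si3 with three hydrogens, stands on the methylene carbon C5, and a trifluoroacetyl group stands on the alkene carbon C9. The step drawn here, read from left to right, is a 1,3-silyl shift of an allylsilane. The reactant is a trifluoromethyl ketone with its carbonyl carbon bonded to C9. C9 and C6 share a carbon-carbon double bond, drawn trans, and each of them carries one hydrogen. C6 is also bonded to C5, which carries two hydrogens and Si3. The three carbons C9, C6 and C5 make up the allyl unit: the ketone stands at the C9 end and silicon at the C5 end, with C6 between them carrying a hydrogen and no other group. The bonds that change all lie among Si3 and these three carbons. One new bond forms, Si3-C9, and one breaks, Si3-C5. C5-C6 rises to a double bond, and C6-C9 drops to a single bond. Si3 is bonded to one carbon on each side of the drawing, C5 on the left and C9 on the right. Silicon keeps its three hydrogens, and no hydrogen changes its carbon. The carbon-oxygen double bond of the ketone and the trifluoromethyl group are drawn unchanged on both sides. What is new in the product `[CH2:5]=[CH:6][C@@H:9]([SiH3:3])C(=O)C(F)(F)F` is C9 as a stereocentre, bearing four different groups: the silyl group, the trifluoroacetyl group, a hydrogen and a vinyl group. C5 is now the terminal methylene of that vinyl group. In the transition state, the ketone's carbonyl group is s-cis to the reacting C6-C9 double bond. B3LYP-D3(BJ)/def2-SVP, gas phase, for energies, geometries and harmonic frequencies alike; in this class one molecule passes through the saddle point, and both barriers count from the reactant at its lowest located minimum. Zero-point energy is what a molecule's vibrations keep at absolute zero; a barrier takes in its change from starting point to saddle point. 40.9 kcal/mol in electronic energy, 40.2 kcal/mol with zero-point energy: a correction of -0.7 kcal/mol. 145 reactions counted for the class: a median correction of -1.1 kcal/mol, four in five between -1.3 kcal/mol and -0.9 kcal/mol. A margin of 0.2 kcal/mol around the electronic barrier less 1.1 kcal/mol took in at least four in five of these reactions: keep it for a further reaction. For this reaction the median correction gives 39.8 kcal/mol, the computed barrier 40.2 kcal/mol: a gap of 0.4 kcal/mol, outside the margin.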